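`COC(OC)[C:5]1=[C:9](C#N)[C@@H:7]2O[C@H:2]1[CH:6]=[CH:3]2`

Look first at the groups. C5 carries a dimethoxymethyl group, and C9, its partner in the ring double bond, carries a cyano group. C7 is a bridgehead joined to C9, C2 is a bridgehead joined to C5, and an oxygen links the two. The other bridge runs through C6 and C3, a double bond with one hydrogen on each carbon. Here is the reaction as drawn: `COC(OC)[C:5]1=[C:9](C#N)[C@@H:7]2O[C@H:2]1[CH:6]=[CH:3]2>>COC(OC)[c:5]1[c:9](C#N)[cH:7]o[cH:2]1.[CH:3]#[CH:6]`.

As drawn, from left to right, this step is a retro-Diels-Alder loss of an alkyne from a 7-oxanorbornadiene to a furan.

Two bonds break, C7-C3 and C2-C6. C3 and C6 leave as `C#C`, and the rest of the molecule becomes the furan `COC(OC)c1cocc1C#N`.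

What would you expect from these structures alone? The forecaster expected C2-C6 to change before C7-C3. It reasoned that a partial allyl fragment over C2, C5 and C9 would put the cyano group on the end carbon C9, where it should spread charge or spin best. A lead for C7-C3 would put the cyano carbon in the central position, which would help far less. The forecaster thought that breaking two ordinary single bonds to release an unactivated alkyne would be costly. It reasoned that the cyano and dimethoxymethyl groups would lower that cost only a little, since they would sit on the part that becomes the furan. The forecaster reasoned that the step would run downhill while the bonds would still need to stretch considerably, and it expected a central transition state. The forecaster pictured one single event with no intermediate.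

Now you can follow the path. For all that comes, energies are given in electronic energy at B3LYP-D3(BJ)/def2-SVP in the gas phase, unless something else is named, and a barrier is counted from the minimum at the reactant end of the path. Also, by bond order is meant the Wiberg bond order in the IAO basis, by charge the IAO charge.

Look at C7-C3 and C2-C6 here: at 2% of the stretch of the path in which the bonds change the electronic energy at B3LYP-D3(BJ)/def2-SVP in the gas phase is 5.4 kcal/mol above the minimum at the reactant end of the path, with C7-C3 at 1.64 Å (bond order 0.92), C2-C6 at 1.67 Å (0.90).

Where does the transition state lie? The transition state lies at 53% of the stretch of the path in which the bonds change. The blind forecast that the transition state would be central does not hold: judged by how far the bond changes have come, the transition state is late.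

Back to C7-C3 and C2-C6 at that point: at 53% of the stretch of the path in which the bonds change the electronic energy at B3LYP-D3(BJ)/def2-SVP in the gas phase is 38.2 kcal/mol above the minimum at the reactant end of the path, with C7-C3 at 2.12 Å (bond order 0.41), C2-C6 at 2.19 Å (0.37).

At 53% of that stretch the path is not yet at its end: the energy there lies 27.4 kcal/mol above the minimum at the product end of the path.

The calculation gives a 10.8 kcal/mol reaction energy in electronic energy between the minima at the two ends of the path at B3LYP-D3(BJ)/def2-SVP in the gas phase for the whole step. The forecast that the step would run downhill does not hold in electronic energy at this level: the step runs uphill.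

How high is the climb? The calculation puts it at a 42.8 kcal/mol barrier in electronic energy above the minimum at the reactant end of the path at ωB97M-V/def2-TZVP//B3LYP-D3(BJ)/def2-SVP in the gas phase. Beside it stands a 38.2 kcal/mol barrier in electronic energy above the minimum at the reactant end of the path at B3LYP-D3(BJ)/def2-SVP in the gas phase. The blind forecast of 31.0 kcal/mol for the barrier in electronic energy above the minimum at the reactant end of the path at B3LYP-D3(BJ)/def2-SVP in the gas phase lies 7.2 kcal/mol under the calculated value.

Do C2-C6 and C7-C3 change together or one after the other? C2-C6 is half changed at 44% of the stretch of the path in which the bonds change, and C7-C3 is half changed at 47% of that stretch. On the sequence of the two bonds, the blind forecast that C2-C6 would change before C7-C3 along the path stays open: the calculation does not settle it.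

And the shape of the path? The forecast that the path would run in one stage holds: the path runs in one stage.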